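In `COC[C:1]#[N+:3][N-:8]/[C:5](OC)=[N:7]/C>>COC[c:1]1[n:7](C)[c:5](OC)[n:8][n:3]1`, a methoxymethyl group stands on C1, a methoxy group on C5 and a methyl group on N7. As drawn, from left to right, this step is a ring closure of an N-imidoyl nitrile imine to a 4H-1,2,4-triazole. The reactant contains an open chain that runs C1, N3, N8, C5, N7, with C1 and N7 at its two ends. Within it, N3 carries a formal positive charge and N8 a formal negative charge, and the molecule as a whole is neutral. C1 is joined to N3 by a triple bond and to the methylene carbon of its side group. N7 is joined to C5 by a double bond and to its methyl carbon. The product is a five-membered ring made up of C1, N7, C5, N8 and N3, with no formal charge on any atom. The one new bond, C1-N7, closes that ring between the two chain ends. C1-N3 is drawn as a triple bond on the left and as a double bond on the right. N8-C5 rises to a double bond, and C5-N7 drops to a single bond. N7 ends up bonded to three carbons: C1, C5 and its methyl carbon. The level is B3LYP-D3(BJ)/def2-SVP throughout, and the kind of energy is electronic; no structure was relaxed in a solvent model: each such model acts on the gas-phase geometries as they are; the zero of every barrier is the reactant at its lowest located minimum. For this step the calculation gives a barrier of 6.3 kcal/mol in the gas phase and of 6.4 kcal/mol in a conductor-like polarizable continuum model of acetonitrile: a change of +0.1 kcal/mol. Across the 44 steps counted in this class, the median shift of the barrier is +0.9 kcal/mol; eight of ten lie between +0.3 kcal/mol and +1.4 kcal/mol; this step is one of the counted; it lies below that span. With a further step of the class in view, the class's rule gives that step's barrier in the conductor-like model of acetonitrile as the one in the gas phase plus 0.9 kcal/mol, the margin being 0.6 kcal/mol, the span's greatest distance from the median; the margin is on the shift alone, not on how true the continuum model is; the margin of this class is larger than half of its median shift (0.6 kcal/mol against 0.9 kcal/mol): in eight of ten counted steps the barrier shifts the same way, by +0.3 kcal/mol at one end and +1.4 kcal/mol at the other. For the step at hand, 6.3 kcal/mol plus 0.9 kcal/mol gives 7.2 kcal/mol, and the calculation in the conductor-like model of acetonitrile has 6.4 kcal/mol, and that leaves 0.8 kcal/mol, outside the margin; had nothing been added, only 0.1 kcal/mol would lie between the two: this step is served better without the rule.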